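The forecaster had no number from the calculation. What it had in front of it was the drawing of the step and the list of bonds that change: `C[N:5]=[N+:9]=[N-:4].COC(OC)[C:3]#[CH:7]>>COC(OC)[c:3]1[n:5](C)[n:9][n:4][cH:7]1`.

The step drawn here, read from left to right, is a 1,3-dipolar cycloaddition of an azide to an alkyne.

Partner A is `C[N:5]=[N+:9]=[N-:4]`, which bears N4, N5 and N9, and partner B is `[CH:7]#[C:3]C(OC)OC`, which bears C3 and C7.

Reading the drawing, N5 carries the methyl group, N9 is the middle nitrogen and N4 is the bare end of the chain. C3 carries the dimethyl acetal group and C7 is the end of the triple bond that carries hydrogen. Two bonds form, N5-C3 and N4-C7, and the product is a five-membered ring with the methyl on N5 next to the acetal group on C3.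

The forecaster reasoned that no catalyst stood in the drawing and that the barrier would be the price of bending the straight azide and the alkyne into the shape of the ring. It expected the two oxygens of the acetal group to ease that price slightly. The methyl on N5 beside the acetal group on C3 was expected to push it back up a little. From these the forecaster inferred a single figure for the barrier above the complex of the two partners.

For the geometry, the forecaster pictured both forming bonds still long and some way from their final lengths. It reasoned that the two unsubstituted ends should approach more closely and give the shorter bond, N4-C7. It expected N5-C3 to stay the longer of the two, with the methyl and the acetal group pushing against each other. It concluded that the transition state would be central, sitting roughly midway between the two ends of the path.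

Now to the optimised structure. The saddle point has a single imaginary frequency of 404i cm-1, and the path has a single stage.

Take the bond between the two substituted atoms. The calculation has N5-C3 measuring 2.21 Å at the transition state, set against N5-C3 measuring 1.36 Å at the product end of the path. The blind forecast of 2.30 Å for N5-C3 at the transition state is 0.09 Å longer than the calculated value and counts as a hit.

At the unsubstituted end, the optimised structure has N4-C7 measuring 2.16 Å, set against N4-C7 measuring 1.36 Å at the product end of the path. The blind forecast of 2.15 Å for N4-C7 at the transition state is 0.01 Å shorter than the calculated value and counts as a hit.

Side by side, N5-C3 at the transition state, 2.21 Å, is longer than N4-C7, 2.16 Å. Watching the imaginary mode, N5-C3 makes up 33% of the stretching of the two forming bonds in the imaginary mode, and N4-C7 makes up 67% of the stretching of the two forming bonds in the imaginary mode.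

A length alone leaves open how far each bond has come, so the bond orders are the next thing to read. Bond orders are Wiberg bond orders in the IAO basis and charges are IAO charges, at B3LYP-D3(BJ)/def2-SVP. The new bonds carry an N5-C3 bond order of 0.26 at the transition state and an N4-C7 bond order of 0.31. The azide chain shows an N5-N9 bond order of 1.48 and an N9-N4 bond order of 2.10, and the alkyne carbons show a C3-C7 bond order of 2.55.

Set against the two ends of the path, N5-C3 stands at 21% of its change in bond order, and N4-C7 stands at 23% of its change in bond order. For the pair, at the transition state, N4-C7 and N5-C3 are about equally far along, with a synchronicity of 0.96 at the transition state. Reading across both, the two forming bonds have made 22% of their change in bond order on average at the transition state. The blind forecast that the transition state would be central does not hold: this is an early transition state.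

What about the charges on the nitrogen ends? The methylated nitrogen starts as N5 with a charge of -0.29 e at the reactant end of the path and arrives at N5 with a charge of -0.20 e at the transition state. The bare end starts as N4 with a charge of -0.20 e at the reactant end of the path and arrives at N4 with a charge of -0.17 e at the transition state. Between the two molecules, the calculation has a net charge of 0.00 e on partner A at the transition state and a net charge of 0.00 e on partner B at the transition state.

What remains is the cost of getting there. Here the level is ωB97M-V/def2-TZVP//B3LYP-D3(BJ)/def2-SVP in the gas phase, energies are told in electronic energy and a barrier is measured from the complex of the two partners, save where something else is named.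

On the orbital side, the gap from the HOMO of partner A to the LUMO of partner B at B3LYP-D3(BJ)/def2-SVP, 7.7 eV, is larger than the gap from the HOMO of partner B to the LUMO of partner A at B3LYP-D3(BJ)/def2-SVP, 6.7 eV.

Both molecules pay to change shape, and the electronic distortion energy of partner A at B3LYP-D3(BJ)/def2-SVP in the gas phase, 17.6 kcal/mol, is larger than that of partner B, 8.0 kcal/mol. The 17.6 kcal/mol of electronic energy to distort partner A, the 8.0 kcal/mol of electronic energy to distort partner B and the electronic interaction energy of -15.3 kcal/mol between them add up to the barrier of 10.3 kcal/mol in electronic energy above the separated molecules at B3LYP-D3(BJ)/def2-SVP in the gas phase.

Beyond the saddle point the path runs on to the ring, with a -74.5 kcal/mol reaction energy at ωB97M-V/def2-TZVP//B3LYP-D3(BJ)/def2-SVP in the gas phase, in electronic energy, between the minima at the two ends of the path.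

For the climb itself, the calculation arrives at a barrier of 21.3 kcal/mol at ωB97M-V/def2-TZVP//B3LYP-D3(BJ)/def2-SVP in the gas phase, in electronic energy, above the complex of the two partners. The blind forecast of 27.0 kcal/mol for the barrier in electronic energy above the complex of the two partners at ωB97M-V/def2-TZVP//B3LYP-D3(BJ)/def2-SVP in the gas phase lies 5.7 kcal/mol over the calculated value.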